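Which groups sit on or next to the reacting atoms in `COc1cccc([C@H:11]2[CH:10]=[CH:3][CH2:4][CH:1]=[CH:7]2)c1>>COc1cccc(-[c:11]2[cH:10][cH:3][cH:4][cH:1][cH:7]2)c1.[H][H]`?

The step drawn here, read from left to right, is a loss of dihydrogen from a cyclohexa-1,4-diene to an arene.

The reacting carbons are C11 and C4, which stand opposite each other in the six-membered ring of the reactant. C11 carries H11 and an aryl group, a phenyl ring with a methoxy group meta to its link to C11. C4 carries H4 and another hydrogen. The ring neighbours of C11 are C10 and C7, and those of C4 are C3 and C1. Each of these four neighbours bears one hydrogen.

Which drawn bonds are made and lost? The H11-C11 bond breaks, the C4-H4 bond breaks, and the H11-H4 bond forms.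

What becomes of the ring bonds? C10-C3 and C1-C7 are drawn double in the reactant, while C11-C10, C11-C7, C3-C4 and C4-C1 are drawn single. In the product, each of these bonds belongs to a benzene ring.

What are the products? One is a biaryl, whose C11 bears the methoxyphenyl ring and no hydrogen; the other is dihydrogen.

No structure was relaxed in a solvent model: each such model acts on the gas-phase geometries as they are; barriers are heights above the reactant at its lowest located minimum; all barriers rest on electronic energies from B3LYP-D3(BJ)/def2-SVP. This step's barrier is 45.4 kcal/mol in the gas phase and 45.2 kcal/mol in a conductor-like polarizable continuum model of toluene: a change of -0.2 kcal/mol. Taking the 117 counted steps of the class together, the shifts centre on a median of -0.2 kcal/mol, with eight of ten inside -0.3 kcal/mol to -0.1 kcal/mol; this step, itself counted, lies within that span. Turning to a further step of this class, its barrier in the gas phase less 0.2 kcal/mol stands for the one in the conductor-like model of toluene, in most cases within 0.1 kcal/mol, the farthest that the span runs from its median; the margin speaks of the shift alone and leaves open whether the continuum model is right. For the step at hand, 45.4 kcal/mol less 0.2 kcal/mol gives 45.2 kcal/mol, the very value computed in the conductor-like model of toluene, to the tenth; without the 0.2 kcal/mol of the rule the gap is 0.2 kcal/mol.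

How often such an estimate holds was counted on some computed cases of the class; for further cases it may hold less often.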